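Look at what sits on the reacting atoms in `C/C(Br)=[C:8]1\[CH2:4][C:1](=O)[O:9]1>>CC(Br)=[C:8]=[O:9].O=[C:1]=[CH2:4]`: C1 carries a carbonyl oxygen, C4 is a methylene carbon, and C8 carries an exocyclic double bond to a carbon with bromine and a methyl group.

As drawn, from left to right, this step is a [2+2] cycloreversion of a 4-alkylidene beta-lactone to two ketenes.

What stands on the left? One molecule, `C/C(Br)=[C:8]1\[CH2:4][C:1](=O)[O:9]1`, with a four-membered ring of C1, C4, C8 and O9, in which O9 is the ester oxygen of the lactone. Which bonds are gone on the right? C4-C8 breaks and C1-O9 breaks, two ring bonds that lie opposite each other. Which bonds are new? Between the labelled atoms no new partner appears: C4-C1 rises to a double bond, and O9-C8 rises to a double bond. And what stands on the right? Two molecules. One is the ketene `CC(Br)=[C:8]=[O:9]`, carrying C8 and O9 along with the bromine and the methyl group. The other is the ketene `[CH2:4]=[C:1]=O`, carrying C1 and C4.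

In this class one molecule becomes two; for both reaction energies the reactant side's energy is taken off the product side's: a difference between the separate, relaxed molecules of the two sides; a single level serves throughout, B3LYP-D3(BJ)/def2-SVP in the gas phase, for geometries and harmonic frequencies too; 298.15 K, every species an ideal gas at 1 atm.

This step's reaction energy is 32.3 kcal/mol in electronic energy and 15.2 kcal/mol in free energy: a correction of -17.1 kcal/mol.

By itself the entropy term is -13.7 kcal/mol: each of the two products has translation and rotation of its own, where the one reactant had a single share; the rest of the correction, -3.4 kcal/mol, is zero-point energy and thermal enthalpy.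

Taking every class together, over 8,144 computed steps in which one molecule becomes two, none larger than 24 non-hydrogen atoms, the corrections centre on a median of -15.1 kcal/mol, with four in five between -17.1 kcal/mol and -13.3 kcal/mol; a step of an unknown class can go by this: take 15.1 kcal/mol off its electronic reaction energy, give or take 2.0 kcal/mol. The margin is too narrow for some kinds of splitting, though, which take off about 18 kcal/mol.

In this class by itself 54 steps are counted: a median correction of -17.2 kcal/mol, with four in five from -17.7 kcal/mol to -16.9 kcal/mol; this step lies inside that range.

For a further step of the class: take 17.2 kcal/mol off its electronic reaction energy to obtain the one in free energy; margin 0.5 kcal/mol, as far as that range reaches from the median; what the margin covers is the correction's spread, not the error of a reaction energy.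

For this step the count of molecules alone leads to 17.2 kcal/mol, the calculation to 15.2 kcal/mol: a gap of 2.0 kcal/mol, inside the count's margin of 2.0 kcal/mol.

With the class known, 32.3 kcal/mol less 17.2 kcal/mol comes to 15.1 kcal/mol, which leaves 0.1 kcal/mol to the computed 15.2 kcal/mol, inside the class's margin of 0.5 kcal/mol; of the two the class's rule lands nearer.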